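`C[C:5]1=[C:6](C(F)F)[CH2:2][O:1][S@@:4](=O)[CH2:8]1`

How high is the barrier of this step, and how far does that number differ from level to level on one set of structures?

The six-membered ring of the reactant holds C5, C6, C2, O1, S4 and C8. C2 is a methylene carbon bound to O1, and it stands next to C6, which carries the difluoromethyl group. C8 is a methylene carbon bound to S4, and it stands next to C5, which carries a methyl group. S4 also bears a doubly bound oxygen. The step as drawn is `C[C:5]1=[C:6](C(F)F)[CH2:2][O:1][S@@:4](=O)[CH2:8]1>>C[C:5]([C:6](C(F)F)=[CH2:2])=[CH2:8].O=[S:4]=[O:1]`. The step drawn here, read from left to right, is a retro-hetero-Diels-Alder loss of sulfur dioxide from a sultine to a diene.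

Two bonds break: C8-S4 and C2-O1. C8-C5 and C6-C2 each rise to a double bond, C5-C6 drops to a single bond, and O1-S4 gains double-bond character. At the saddle point the reacting atoms form a ring of six atoms, exo in shape. The saddle point and the minima on both sides were optimised at B3LYP-D3(BJ)/def2-SVP, and every other level named here is a single point on those geometries.

Two questions are open. How high is the barrier, and what is the reaction energy? How far does each number differ from one level to another? What follows is electronic energy at B3LYP-D3(BJ)/def2-SVP in the gas phase, with each barrier counted from the reactant at its lowest located minimum, wherever nothing else is named. At the geometry's own level, the calculation gives a 20.9 kcal/mol barrier at B3LYP-D3(BJ)/def2-SVP in the gas phase, in electronic energy, above the reactant at its lowest located minimum. The step carries a 15.3 kcal/mol reaction energy at B3LYP-D3(BJ)/def2-SVP in the gas phase, in electronic energy, between the separate, relaxed molecules of the two sides.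

What does a level on the same basis set give? The step now shows a 21.2 kcal/mol barrier at B3LYP/def2-SVP//B3LYP-D3(BJ)/def2-SVP in the gas phase, in electronic energy, above the reactant at its lowest located minimum. Beside it stands a 9.0 kcal/mol reaction energy at B3LYP/def2-SVP//B3LYP-D3(BJ)/def2-SVP in the gas phase, in electronic energy, between the separate, relaxed molecules of the two sides. Set against B3LYP-D3(BJ)/def2-SVP, B3LYP/def2-SVP//B3LYP-D3(BJ)/def2-SVP moves the barrier, counted from the reactant at its lowest located minimum, by 0.3 kcal/mol: the two values count as about the same; both barriers are in electronic energy in the gas phase.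

A different basis set comes next, and the step shows a 20.4 kcal/mol barrier at B3LYP/6-31G(d)//B3LYP-D3(BJ)/def2-SVP in the gas phase, in electronic energy, above the reactant at its lowest located minimum. Its companion is a 7.6 kcal/mol reaction energy at B3LYP/6-31G(d)//B3LYP-D3(BJ)/def2-SVP in the gas phase, in electronic energy, between the separate, relaxed molecules of the two sides. Set against B3LYP-D3(BJ)/def2-SVP, B3LYP/6-31G(d)//B3LYP-D3(BJ)/def2-SVP moves the barrier, counted from the reactant at its lowest located minimum, by 0.5 kcal/mol: the two values count as about the same; both barriers are in electronic energy in the gas phase.

What happens with another functional on the basis set of the geometry's own level? The step shows a 29.4 kcal/mol barrier at ωB97X-D/def2-SVP//B3LYP-D3(BJ)/def2-SVP in the gas phase, in electronic energy, above the reactant at its lowest located minimum. Beside it stands a 17.4 kcal/mol reaction energy at ωB97X-D/def2-SVP//B3LYP-D3(BJ)/def2-SVP in the gas phase, in electronic energy, between the separate, relaxed molecules of the two sides. Set against B3LYP-D3(BJ)/def2-SVP, ωB97X-D/def2-SVP//B3LYP-D3(BJ)/def2-SVP raises the barrier, counted from the reactant at its lowest located minimum, by 8.5 kcal/mol; both barriers are in electronic energy in the gas phase.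

With this functional kept and the basis set changed, the step has a 25.3 kcal/mol barrier at ωB97X-D/def2-TZVP//B3LYP-D3(BJ)/def2-SVP in the gas phase, in electronic energy, above the reactant at its lowest located minimum. Its companion is a 7.2 kcal/mol reaction energy at ωB97X-D/def2-TZVP//B3LYP-D3(BJ)/def2-SVP in the gas phase, in electronic energy, between the separate, relaxed molecules of the two sides. Set against B3LYP-D3(BJ)/def2-SVP, ωB97X-D/def2-TZVP//B3LYP-D3(BJ)/def2-SVP raises the barrier, counted from the reactant at its lowest located minimum, by 4.4 kcal/mol; both barriers are in electronic energy in the gas phase.

The remaining level puts another functional on that basis set, and the step shows a 26.0 kcal/mol barrier at ωB97M-V/def2-TZVP//B3LYP-D3(BJ)/def2-SVP in the gas phase, in electronic energy, above the reactant at its lowest located minimum. Beside it stands a 9.1 kcal/mol reaction energy at ωB97M-V/def2-TZVP//B3LYP-D3(BJ)/def2-SVP in the gas phase, in electronic energy, between the separate, relaxed molecules of the two sides. Set against B3LYP-D3(BJ)/def2-SVP, ωB97M-V/def2-TZVP//B3LYP-D3(BJ)/def2-SVP raises the barrier, counted from the reactant at its lowest located minimum, by 5.1 kcal/mol; both barriers are in electronic energy in the gas phase.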